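`COC(=O)C[N:8]=[N+:5]=[N-:1].C[C:2](C)=[CH2:3]>>COC(=O)C[N:8]1[N:5]=[N:1][C:2](C)(C)[CH2:3]1`

`COC(=O)C[N:8]=[N+:5]=[N-:1].C[C:2]([N+](=O)[O-])=[CH2:3]>>COC(=O)C[N:8]1[N:5]=[N:1][C@@:2](C)([N+](=O)[O-])[CH2:3]1`

The pair shown is made of two reactions of a single class: each time, from left to right as drawn, a 1,3-dipolar cycloaddition of an azide to an alkene.

Same in both reactions: the left-hand side holds one azide, the chain N8, N5, N1, with N8 on a methylene carbon that carries the methyl ester group. Beside it stands an alkene with C3 as its methylene end and C2 as the carbon bearing a methyl group. The right-hand side is one molecule each time, with a ring of five atoms: N8, N5, N1, C2, C3. Two new bonds exist there that the left-hand side lacks: N8-C3 forms and N1-C2 forms. C3-C2 drops to a single bond, and N8-N5 drops to a single bond. The formal charges on N5 and N1 are gone.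

The one change is the other group on C2: a methyl group in the methyl member, a nitro group in the nitro member. On the left-hand side it sits directly on C2, an alkene carbon. On the right-hand side it sits on C2 as a ring carbon, now bonded to N1. So in both members, on both sides, the group stands on an atom whose bonds change, next to C3 and one bond from N1 in the ring.

In the solvent model no structure is relaxed again: reactants and products stand as optimised in the gas phase; lower means further towards the negative; at 1.0 kcal/mol or less apart, two reaction energies are too close to call; a reaction energy is, for both members, the difference between the separate, relaxed molecules of the two sides, left-hand side subtracted from right-hand side; only the medium changes; the reaction energies stay electronic and at B3LYP-D3(BJ)/def2-SVP.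

The methyl member's reaction energy in the gas phase amounts to -30.8 kcal/mol, the nitro member's to -30.0 kcal/mol; with a difference of 0.8 kcal/mol no lower member is named.

For the reaction energy in a conductor-like polarizable continuum model of acetonitrile the calculation returns -31.8 kcal/mol for the methyl member and -29.8 kcal/mol for the nitro member; the difference comes to 2.0 kcal/mol, and the lower value belongs to the methyl member.

Run the nitro member's reaction forwards and the methyl member's backwards, on paper: the energy of that exchange is the nitro member's reaction energy less the methyl member's.

The shifts from the gas phase to the conductor-like model of acetonitrile are -1.0 kcal/mol (the methyl member) and +0.2 kcal/mol (the nitro member); with its sign, the difference is +0.8 kcal/mol before and +2.0 kcal/mol after the change, 1.2 kcal/mol apart.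

From 758 reactions of this class 837 pairs were formed and counted: by size, reaction energies shift by 1.0 kcal/mol in the median and differences change by 0.5 kcal/mol; eight in ten differences change by no more than 1.3 kcal/mol; for the 574 pairs that can be ranked in the gas phase, the ranking in the conductor-like model of acetonitrile is the same in 505, reversed in 8 and too close to call in 61; the pairs counted for the class include this pair.

On a further pair from this class, estimate the difference in the conductor-like model of acetonitrile by the one in the gas phase; eight times out of ten the two lie within 1.3 kcal/mol; in 505 of the 574 ranked pairs the lower member stays the same; for a single reaction energy the median shift is 1.0 kcal/mol: at least twice a difference's 0.5 kcal/mol; the counts compare one setting with the other and give no verdict on the continuum model.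

The rule, applied to this pair, misses by 1.2 kcal/mol, within the 1.3 kcal/mol allowed; no ranking can be given in the gas phase; in the conductor-like model of acetonitrile the methyl member is the lower.

How often such an estimate holds was counted on some computed cases of the class; for further cases it may hold less often.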